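`COB(OC)[C:5]1=[CH:8][C@@H:6]2[C:3](C(F)(F)F)=[CH:2][C@H:1]1[C:9](=O)[O:4]2>>O=[C:9]=[O:4].COB(OC)[c:5]1[cH:1][cH:2][c:3](C(F)(F)F)[cH:6][cH:8]1`

`O=[N+]([O-])c1ccc([C:5]2=[CH:8][C@@H:6]3[C:3](C(F)(F)F)=[CH:2][C@H:1]2[C:9](=O)[O:4]3)cc1>>O=[C:9]=[O:4].O=[N+]([O-])c1ccc(-[c:5]2[cH:1][cH:2][c:3](C(F)(F)F)[cH:6][cH:8]2)cc1`

As drawn, from left to right, either reaction is a retro-Diels-Alder loss of carbon dioxide from the bicyclic adduct of a 2-pyrone and an alkyne.

The core stays the same in the dimethoxyboryl member and the 4-nitrophenyl member. Each starts from a six-membered carbon ring, running C1, C2, C3, C6, C8, C5 and back to C1, with double bonds at C2-C3 and C5-C8. A two-atom ester bridge spans the ring: the carbonyl carbon C9 is bonded to C1, and the oxygen O4 is bonded to C6. A trifluoromethyl group sits on C3.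

Two bonds break, C1-C9 and C6-O4, and no bond forms between atoms that were apart. The bridge leaves as carbon dioxide, with O4-C9 rising to a double bond. In the ring left behind, C1-C2, C1-C5, C3-C6 and C6-C8, all single as drawn in the adduct, gain double-bond character as the six carbons become a benzene ring.

The one group that is changed sits on C5. In the dimethoxyboryl member, C5 carries a boron atom with two methoxy groups. In the 4-nitrophenyl member, C5 carries a benzene ring with a nitro group on the carbon opposite the point of attachment. C5 is neither of the atoms that lose a bond to the bridge, but it is bonded directly to C1, one of those two atoms.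

Each reaction gives carbon dioxide and a new benzene ring with C3 and C5 opposite each other. The dimethoxyboryl member gives a trifluoromethylbenzene with boron on the far carbon, and the 4-nitrophenyl member gives a biphenyl with the nitro and trifluoromethyl groups at its two ends.

A barrier means, for both members, the height above the reactant at its lowest located minimum; no structure is optimised anew for either level: the geometries are those of B3LYP-D3(BJ)/def2-SVP; the numbers compared are electronic energies in the gas phase; a gap is called only where it is larger than 1.0 kcal/mol.

At B3LYP-D3(BJ)/def2-SVP one finds a barrier of 16.3 kcal/mol for the dimethoxyboryl member and of 14.4 kcal/mol for the 4-nitrophenyl member; the gap is 1.9 kcal/mol, and the lower barrier is the 4-nitrophenyl member's.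

At B3LYP-D3(BJ)/def2-TZVP the barrier is 14.8 kcal/mol for the dimethoxyboryl member and 12.8 kcal/mol for the 4-nitrophenyl member; between the two lies a gap of 2.0 kcal/mol, the 4-nitrophenyl member being the lower.

Going from B3LYP-D3(BJ)/def2-SVP to B3LYP-D3(BJ)/def2-TZVP, the barrier of the dimethoxyboryl member moves by -1.5 kcal/mol, that of the 4-nitrophenyl member by -1.6 kcal/mol; the 4-nitrophenyl member's barrier less the dimethoxyboryl member's makes a gap of -1.9 kcal/mol before the change and of -2.0 kcal/mol after, a move of 0.1 kcal/mol.

With 329 pairs of 247 reactions of this class counted, by size, the median move is 1.6 kcal/mol for a barrier and 0.2 kcal/mol for a gap, and eight gaps of ten move by 0.3 kcal/mol or less; taken over the 129 pairs whose gap is called at B3LYP-D3(BJ)/def2-SVP: the same order at B3LYP-D3(BJ)/def2-TZVP in 111, the other order in none, too close to call in 18; this pair is among those counted.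

Should a further pair of this class come up, what the gap is at B3LYP-D3(BJ)/def2-SVP serves as the estimate at B3LYP-D3(BJ)/def2-TZVP, and eight of ten stay within 0.3 kcal/mol of that; a single barrier is another matter: its median move, 1.6 kcal/mol, is at least twice the gap's, 0.2 kcal/mol; what is counted is what the change of level does to a pair's gap, not the error of either level.

The gap of this pair moves by 0.1 kcal/mol, which lies within the 0.3 kcal/mol that covers eight cases of ten; and the order stands: the lower barrier is the 4-nitrophenyl member's at B3LYP-D3(BJ)/def2-SVP and at B3LYP-D3(BJ)/def2-TZVP.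

How often such an estimate holds was counted on some computed cases of the class; for further cases it may hold less often.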